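What sits at the reacting atoms, straight from the drawing: `O=C1CC[N+:4](=[CH2:5])[N-:7]1.CCC[CH:9]=[CH2:8]>>CCC[C@H:9]1[CH2:5][N:4]2CCC(=O)[N:7]2[CH2:8]1`. As drawn, from left to right, this step is a 1,3-dipolar cycloaddition of an azomethine imine to an alkene.

One molecule, `[CH2:5]=[N+:4]1CCC(=O)[N-:7]1`, is a five-membered ring made of a carbonyl carbon, two methylene carbons and two nitrogens bonded to each other. N4 carries the formal plus charge and, outside the ring, a double bond to the methylene carbon C5. N7 carries the formal minus charge and has the carbonyl carbon as its other ring neighbour. The other molecule, `[CH2:8]=[CH:9]CCC`, has two alkene carbons: C8 is a methylene end, and C9 bears one hydrogen and the propyl group. Two bonds form: C5-C9 joins the exocyclic methylene to the propyl-bearing carbon, and N7-C8 joins the nitrogen next to the carbonyl to the methylene end of the alkene. C5-N4 drops to a single bond, and C9-C8 drops to a single bond. The product `CCC[C@H:9]1[CH2:5][N:4]2CCC(=O)[N:7]2[CH2:8]1` has no formal charges. Its new five-membered ring runs through N4, C5, C9, C8 and N7, and it shares N4 and N7 with the original ring. C9 is a stereocentre in the product.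

Every barrier here is an electronic energy at B3LYP-D3(BJ)/def2-SVP; the geometries are those optimised in the gas phase, and a solvent model enters by single-point energies on them; a barrier is counted from the separated molecules. This step's numbers are for its endo transition state, which lies above the exo one. For this step the calculation gives a barrier of 7.2 kcal/mol in the gas phase and of 11.3 kcal/mol in a conductor-like polarizable continuum model of acetonitrile, a shift of +4.1 kcal/mol with the change of medium. With 221 steps of this class counted, the shifts centre on a median of +3.0 kcal/mol, with eight of ten inside +1.4 kcal/mol to +5.1 kcal/mol; this step, itself counted, lies within that span. Should a further step of the class come up, the barrier in the gas phase plus 3.0 kcal/mol serves as the estimate of the one in the conductor-like model of acetonitrile, the margin being 2.1 kcal/mol, the span's greatest distance from the median; the margin is as wide as the shift scatters in the class and says nothing of a model's accuracy; the margin of this class is larger than half of its median shift (2.1 kcal/mol against 3.0 kcal/mol): in eight of ten counted steps the barrier shifts the same way, by +1.4 kcal/mol at one end and +5.1 kcal/mol at the other. Taking this step as the case, 7.2 kcal/mol plus 3.0 kcal/mol is 10.2 kcal/mol; the calculation in the conductor-like model of acetonitrile gives 11.3 kcal/mol, so that 1.1 kcal/mol lies between the two, inside the margin; without the 3.0 kcal/mol of the rule the gap is 4.1 kcal/mol.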